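`C[CH:3](C)[C:6](=O)[C@H:4](C)[CH:5]=O`

C3-C5 has to be made, and C4-C5 and C3-C6 have to be broken, in `C[CH:3](C)[C:6](=O)[C@H:4](C)[CH:5]=O>>C[CH:4]=[C:6]=O.C[CH:3](C)[CH:5]=O`. By its class are meant the steps of two public data sets, computed anew, that share its pattern of bonds formed, broken and changed in order between the same elements. The reactant `C[CH:3](C)[C:6](=O)[C@H:4](C)[CH:5]=O` is an open-chain keto aldehyde of seven carbon atoms, and its four reacting atoms are all carbons, linked in the order C3, C6, C4, C5. C3 is the central carbon of an isopropyl group and bears two methyl groups and a hydrogen. C6 is the ketone carbon, bonded to C3, to C4 and to its oxygen. C4, the stereocentre of the reactant, stands between the two carbonyl carbons and bears a methyl group and a hydrogen. C5 is the aldehyde carbon, with its hydrogen and its oxygen. The new bond C3-C5 joins the two ends of that chain of four carbons, and C5 carries its hydrogen and oxygen from C4 over to C3. The ketone carbon C6 loses C3, the carbon C4 loses C5, and C4 and C6 stay bonded to each other: C4-C6 rises to a double bond. Every hydrogen and both oxygens stay on the carbons that bear them in the reactant. At the transition state the reacting atoms form a ring of four atoms. One molecule gives two: the ketene `C[CH:4]=[C:6]=O`, in which C6 now has double bonds to C4 and to oxygen and C4 is no longer a stereocentre, and isobutyraldehyde `C[CH:3](C)[CH:5]=O`, in which the aldehyde carbon C5 now bears C3.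

Electronic energies in the gas phase, barriers from the minimum at the reactant end of the path; both levels on geometries from B3LYP-D3(BJ)/def2-SVP. 85.9 kcal/mol at M06-2X/def2-TZVP, 86.9 kcal/mol at ωB97M-V/def2-TZVP: this step's barrier moves by +1.0 kcal/mol between the two. That move has a median of +0.6 kcal/mol in its class (413 steps computed alike) and runs from -0.9 kcal/mol to +1.7 kcal/mol in eight of ten: this step lies inside that span. What to allow for on a next step of this class computed alike: 1.5 kcal/mol around the barrier at M06-2X/def2-TZVP with the class's median added, as in eight of ten or more of these steps. On this step itself 85.9 kcal/mol with the median added gives 86.5 kcal/mol, 0.4 kcal/mol from the 86.9 kcal/mol at ωB97M-V/def2-TZVP: within that allowance; without the median added the miss is 1.0 kcal/mol; this step is one of the 413 steps counted.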